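`CC(=O)OC[C:4](=[O:3])[CH:6]=[C:8]=[O:2].[CH:7]#[CH:1]>>CC(=O)OC[c:4]1[o:3][cH:7][cH:1][c:8](=[O:2])[cH:6]1`

`c1ccc(O[C:4]([CH:6]=[C:8]=[O:2])=[O:3])cc1.[CH:7]#[CH:1]>>c1ccc(O[c:4]2[cH:6][c:8](=[O:2])[cH:1][cH:7][o:3]2)cc1`

Read from left to right, both reactions drawn here are of one class: each is a [4+2] cycloaddition of an alpha-oxoketene with an alkyne to a 4H-pyran-4-one.

The one change between the two structures lies on C4: the acetoxymethyl member carries an acetoxymethyl group there, joined through its methylene carbon, and the phenoxy member a phenoxy group, joined through its oxygen. The remainder of each ketene is the same chain: C4 is double-bonded to O3 and singly bonded to C6, and C6 is double-bonded to C8, which bears the ketene oxygen O2. The second molecule in both reactions is acetylene, with C7 and C1 joined by a triple bond. In both members the new bonds are O3-C7 and C8-C1; two bonds form and none breaks. In the same drawing, O3-C4 drops to a single bond, C4-C6 rises to a double bond, C6-C8 drops to a single bond, and C7-C1 drops from a triple to a double bond. The varied group sits on an atom that forms neither new bond, directly next to O3, which forms one. Each product is a six-membered ring holding one oxygen and a ketone. Its atoms run C4, O3, C7, C1, C8, C6, with O2 on C8 as the ketone oxygen, and the acetoxymethyl or phenoxy group stays on C4, now a ring carbon between O3 and C6.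

The energies at both levels rest on the geometries optimised at B3LYP-D3(BJ)/def2-SVP; which barrier is the lower is said only for gaps over 1.0 kcal/mol; both members' barriers are counted from the separated molecules; electronic energy and the gas phase hold for every barrier here.

At B3LYP-D3(BJ)/def2-SVP the barrier is 15.9 kcal/mol for the acetoxymethyl member and 16.9 kcal/mol for the phenoxy member; at 1.0 kcal/mol apart the two are too close to call.

At B3LYP-D3(BJ)/def2-TZVP, the acetoxymethyl member has a barrier of 18.8 kcal/mol and the phenoxy member one of 20.2 kcal/mol: the two lie 1.4 kcal/mol apart, and the acetoxymethyl member has the lower barrier.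

From B3LYP-D3(BJ)/def2-SVP to B3LYP-D3(BJ)/def2-TZVP the acetoxymethyl member's barrier moves by +2.9 kcal/mol and the phenoxy member's by +3.3 kcal/mol; the gap between the two, counted as the phenoxy member's barrier less the acetoxymethyl member's, changes from +1.0 kcal/mol to +1.4 kcal/mol, by 0.4 kcal/mol.

Over 299 counted pairs, made of 216 reactions of this class, a single barrier moves by a median of 3.6 kcal/mol, the gap of a pair by a median of 0.3 kcal/mol, signs left aside; eight of ten gaps keep within 0.6 kcal/mol; among the 196 pairs with a called gap at B3LYP-D3(BJ)/def2-SVP the order is the same at B3LYP-D3(BJ)/def2-TZVP for 179, the other way round for none and too close to call for 17; this pair is one of those counted.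

As for a further pair of this class, the gap at B3LYP-D3(BJ)/def2-TZVP is estimated as the gap at B3LYP-D3(BJ)/def2-SVP, plus or minus 0.6 kcal/mol in eight cases of ten; a single barrier is another matter: its median move, 3.6 kcal/mol, is at least twice the gap's, 0.3 kcal/mol; how true either level is lies outside these numbers.

Worked on this pair: a move of 0.4 kcal/mol, within the 0.6 kcal/mol that eight of ten keep; at B3LYP-D3(BJ)/def2-SVP the two are too close to call; at B3LYP-D3(BJ)/def2-TZVP the acetoxymethyl member has the lower barrier.

How often such an estimate holds was counted on some computed cases of the class; for further cases it may hold less often.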